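Which bonds have to be made and broken when methanol hands two hydrogens to the imine in `[CH3:3][OH:1].CC(C)C[N:2]=[C:6](C)C>>[CH2:3]=[O:1].CC(C)C[NH:2][CH:6](C)C`?

As drawn, from left to right, this step is an uncatalysed transfer of two hydrogens from an alcohol to an imine. Start with the four bonds drawn as changing: H3-C6 and H1-N2 form, while H3-C3 and O1-H1 break. On the left stand methanol, `[CH3:3][OH:1]`, and the imine `C[C:6](C)=[N:2]CC(C)C`. In methanol, C3 carries three hydrogens, H3 among them, and is joined to O1, which carries H1. In the imine, C6 carries two methyl groups, N2 carries an isobutyl group, and C6-N2 is the double bond. H3 passes from C3 to C6, and H1 passes from O1 to N2. The two hydrogens leave neighbouring atoms of one molecule and arrive on neighbouring atoms of the other. C3-O1 rises to a double bond, giving formaldehyde, `[CH2:3]=[O:1]`. C6-N2 drops to a single bond, giving the amine `CC(C)C[NH:2][CH:6](C)C`, in which C6 carries the former H3 and N2 carries the former H1.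

Barriers are told in electronic energy, at B3LYP-D3(BJ)/def2-SVP; a solvent model enters by single points alone, on the geometries optimised in the gas phase; a barrier is counted from the separated molecules. This step's barrier is 17.9 kcal/mol in the gas phase and 18.8 kcal/mol in a conductor-like polarizable continuum model of acetonitrile, and the shift is +0.9 kcal/mol. Among the steps counted for the class, 167 in all, the same change of medium shifts the barrier by +1.3 kcal/mol in the median, and by +0.6 kcal/mol to +1.9 kcal/mol in eight of ten; this step, itself counted, lies within that span. When a further step of the class is taken up, add 1.3 kcal/mol to the value in the gas phase, and the result estimates that step's barrier in the conductor-like model of acetonitrile, plus or minus 0.7 kcal/mol, the span's greatest distance from the median; the margin is on the shift alone, not on how true the continuum model is; the margin of this class is larger than half of its median shift (0.7 kcal/mol against 1.3 kcal/mol): in eight of ten counted steps the barrier shifts the same way, by +0.6 kcal/mol at one end and +1.9 kcal/mol at the other. Carried out on this step, the rule gives 17.9 kcal/mol plus 1.3 kcal/mol, that is 19.2 kcal/mol; computed in the conductor-like model of acetonitrile, the barrier is 18.8 kcal/mol, so that 0.4 kcal/mol lies between the two, inside the margin; without the 1.3 kcal/mol of the rule the gap is 0.9 kcal/mol. B3LYP-D3(BJ)/def2-SVP puts this step's gas-phase barrier too low: on the same geometries ωB97M-V/def2-TZVP gives 28.6 kcal/mol.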